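`O=[c:9]1[o:7][c:2](-c2ccccc2)[n:8][n:5]1-c1ccc(F)cc1`

Two bonds have to break and none has to be made from scratch; the breaking ones are C2-O7 and N5-C9 in `O=[c:9]1[o:7][c:2](-c2ccccc2)[n:8][n:5]1-c1ccc(F)cc1>>O=[C:9]=[O:7].Fc1ccc([N-:5][N+:8]#[C:2]c2ccccc2)cc1`. As drawn, from left to right, this step is a loss of carbon dioxide from a 1,3,4-oxadiazol-2(3H)-one to a nitrile imine.

The reactant is a single five-membered ring, and going round it one meets C9, O7, C2, N8 and N5, which closes back on C9. C9 is the carbonyl carbon of the ring: it carries an oxygen outside the ring by a double bond and is joined to O7 and N5. O7 is the ring oxygen, set between C9 and C2, and it carries nothing else. C2 carries a plain phenyl group and is drawn with a double bond to N8. N8 has no substituent and is linked to N5 by a single bond. N5 carries the other aryl group, a phenyl ring with fluorine para to the nitrogen.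

Cutting C2-O7 and N5-C9 opens the ring at two places and gives two fragments. One is carbon dioxide, where C9-O7 is a double bond and C9 bears two oxygens and nothing else. The other is an open chain of C2, N8 and N5 with an aryl group at each end. In it, C2-N8 is a triple bond, N8 bears a formal positive charge, and N5 bears a formal negative charge.

Counted from the reactant at its lowest located minimum: electronic energies, gas phase, geometries from B3LYP-D3(BJ)/def2-SVP throughout. The barrier of this step: 53.5 kcal/mol at B3LYP/def2-SVP; 53.6 kcal/mol at B3LYP-D3(BJ)/def2-SVP; the move, +0.1 kcal/mol. Its class, 35 steps computed alike, has a median of +0.1 kcal/mol for that change, with eight of ten from -0.1 kcal/mol to +0.2 kcal/mol: this step lies inside that span. A small median move, +0.1 kcal/mol: on a next step of this class computed alike allow for 0.2 kcal/mol around the barrier at B3LYP/def2-SVP with the median added: so near the sum came to the barrier at B3LYP-D3(BJ)/def2-SVP in eight of ten or more of these steps. Tried on this step: 53.6 kcal/mol expected, 53.6 kcal/mol found at B3LYP-D3(BJ)/def2-SVP: off by 0.0 kcal/mol, inside the allowance.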